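Two bonds have to be made, and the labels in `FC(F)(F)[C:2]#[N+:9][O-:6].C[C:4](C)=[CH:7]c1ccoc1>>C[C:4]1(C)[C:2](C(F)(F)F)=[N:9][O:6][C@H:7]1c1ccoc1` name them: C2-C4 forms, and O6-C7 forms. No bond is drawn as breaking. C2-N9 drops to a double bond, and C4-C7 drops to a single bond. The product has a ring of five atoms, C2, C4, C7, O6 and N9, with the trifluoromethyl group on C2, two methyl groups on C4 and the furan ring on C7.

The step drawn here, read from left to right, is a 1,3-dipolar cycloaddition of a nitrile oxide to an alkene.

How high is the barrier of this step, and is that height one number or several once the kind of energy, the level of theory and the medium are varied? Start with the height itself. Unless something else is named, an energy here is an electronic energy at ωB97M-V/def2-TZVP on geometries from B3LYP-D3(BJ)/def2-SVP in the gas phase and a barrier is counted from the separated molecules. The calculation finds a barrier of 13.4 kcal/mol at ωB97M-V/def2-TZVP//B3LYP-D3(BJ)/def2-SVP in the gas phase, in electronic energy, above the separated molecules.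

What becomes of that number as other kinds of energy take the place of the bare electronic energy? Zero-point energy is the vibrational energy that a molecule retains even in its lowest vibrational state. With zero-point energy counted in, the saddle point has a barrier of 14.3 kcal/mol at ωB97M-V/def2-TZVP//B3LYP-D3(BJ)/def2-SVP in the gas phase, in electronic energy with zero-point energy, above the separated molecules. Enthalpy comes next, with a barrier of 13.7 kcal/mol at ωB97M-V/def2-TZVP//B3LYP-D3(BJ)/def2-SVP in the gas phase, in enthalpy, above the separated molecules. The turn to free energy brings a barrier of 28.9 kcal/mol at ωB97M-V/def2-TZVP//B3LYP-D3(BJ)/def2-SVP in the gas phase, in free energy (harmonic, 1 atm), above the separated molecules. A different treatment of the low modes brings a barrier of 28.6 kcal/mol at ωB97M-V/def2-TZVP//B3LYP-D3(BJ)/def2-SVP in the gas phase, in free energy (low modes after Grimme, 1 atm), above the separated molecules. Changing the standard state gives a barrier of 27.1 kcal/mol at ωB97M-V/def2-TZVP//B3LYP-D3(BJ)/def2-SVP in the gas phase, in free energy (harmonic, 1 M), above the separated molecules. The same change, made with the low modes treated as before, gives a barrier of 26.7 kcal/mol at ωB97M-V/def2-TZVP//B3LYP-D3(BJ)/def2-SVP in the gas phase, in free energy (low modes after Grimme, 1 M), above the separated molecules.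

What happens when the geometries stay as they are and only the level of the energy is exchanged? With the saddle point and the minima on both sides kept as optimised at B3LYP-D3(BJ)/def2-SVP, the barrier in electronic energy above the separated molecules in the gas phase comes to 6.8 kcal/mol at B3LYP-D3(BJ)/def2-SVP, 10.3 kcal/mol at B3LYP-D3(BJ)/def2-TZVP, 12.3 kcal/mol at ωB97X-D/6-311+G(d,p), 15.4 kcal/mol at ωB97X-D/def2-TZVP and 13.4 kcal/mol at ωB97M-V/def2-TZVP.

How far does each of these stand from the level that produced the geometries? With B3LYP-D3(BJ)/def2-SVP as the reference, B3LYP-D3(BJ)/def2-TZVP//B3LYP-D3(BJ)/def2-SVP gives a barrier, counted from the separated molecules, that is 3.5 kcal/mol higher, in electronic energy in the gas phase. Next, with B3LYP-D3(BJ)/def2-SVP as the reference, ωB97X-D/6-311+G(d,p)//B3LYP-D3(BJ)/def2-SVP gives a barrier, counted from the separated molecules, that is 5.5 kcal/mol higher, in electronic energy in the gas phase. And finally, with B3LYP-D3(BJ)/def2-SVP as the reference, ωB97X-D/def2-TZVP//B3LYP-D3(BJ)/def2-SVP gives a barrier, counted from the separated molecules, that is 8.6 kcal/mol higher, in electronic energy in the gas phase.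

What does a surrounding continuum do to the barrier? Going from the gas phase to a conductor-like polarizable continuum model of acetonitrile at B3LYP-D3(BJ)/def2-SVP, in electronic energy, moves the barrier, counted from the separated molecules, by 0.9 kcal/mol: the two values count as about the same. Then, going from the gas phase to the SMD (solvation model based on density) continuum model of acetonitrile at B3LYP-D3(BJ)/def2-SVP, in electronic energy, raises the barrier, counted from the separated molecules, by 1.4 kcal/mol. For the other solvent, going from the gas phase to a conductor-like polarizable continuum model of toluene at B3LYP-D3(BJ)/def2-SVP, in electronic energy, moves the barrier, counted from the separated molecules, by 0.5 kcal/mol: the two values count as about the same. Finally, going from the gas phase to the SMD (solvation model based on density) continuum model of toluene at B3LYP-D3(BJ)/def2-SVP, in electronic energy, raises the barrier, counted from the separated molecules, by 1.6 kcal/mol.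

Where does the step lead, once the five-membered ring is closed? The path ends with a -37.0 kcal/mol reaction energy at B3LYP-D3(BJ)/def2-SVP in the gas phase, in electronic energy, between the minima at the two ends of the path. The step has a -48.3 kcal/mol reaction energy at ωB97M-V/def2-TZVP//B3LYP-D3(BJ)/def2-SVP in the gas phase, in electronic energy, between the minima at the two ends of the path.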